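Shown `COC(=O)c1ccc([C:9]2=[CH:8][C@@H:7]3O[C@H:1]2[CH:6]=[CH:4]3)cc1>>COC(=O)c1ccc(-[c:9]2[cH:8][cH:7]o[cH:1]2)cc1.[CH:4]#[CH:6]`, the forecaster thought of the bridge of two carbons, C4 and C6, as the part that leaves. As drawn, from left to right, this step is a retro-Diels-Alder loss of an alkyne from a 7-oxanorbornadiene to a furan.

The structures can be read without any computation. An oxygen atom links C1 and C7. The same two carbons are also joined through C6 and C4, and through C9 and C8. The benzene ring with its ester group stands on C9. Two bonds break, C7-C4 and C1-C6. C4 and C6 depart as acetylene, and C9, C8, C7, the oxygen and C1 stay behind as the five atoms of the furan ring.

The forecaster judged that the new furan ring should help the barrier down and that expelling an unactivated alkyne should hold it up. The forecaster expected the aryl group on C9 to stabilise some developing charge at C1 as C1-C6 stretched (probably a mistake, as that group is placed to conjugate with charge at C7 rather than at C1), and from that premise it reasoned that C1-C6 should be the longer of the two breaking bonds at the transition state. The forecaster assumed that the step would release free energy, and it concluded that the transition state should sit roughly midway along the stretching of the two bonds.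

How far do the two breaking bonds stretch? The calculation starts from a C7-C4 distance of 1.55 Å at the reactant end of the path and a C1-C6 distance of 1.55 Å. The optimised saddle point has a C7-C4 distance of 2.24 Å at the transition state, and the forecast of 2.18 Å for C7-C4 was 0.06 Å too short, which counts as a hit. The second breaking bond stands at a C1-C6 distance of 2.08 Å; the forecast of 2.27 Å for C1-C6 was 0.19 Å too long. The guess that C1-C6 would be the longer of the two breaking bonds did not hold.

Distances are one measure of the change, and the electronic structure offers another. Charges are IAO charges and bond orders are Wiberg bond orders in the IAO basis, at B3LYP-D3(BJ)/def2-SVP. At the saddle point, the two breaking bonds have a bond order of 0.35 for C7-C4 at the transition state and a bond order of 0.42 for C1-C6. Within the ring that stays behind, the computed structure has a bond order of 1.34 for C7-C8, a bond order of 1.24 for C9-C1 and a bond order of 1.46 for C8-C9. The departing pair of carbons shows a bond order of 2.49 for C6-C4.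

Those same two carbons can also be followed by their charges. The path begins with -0.16 e on C6 at the reactant end of the path and -0.16 e on C4. The saddle point places -0.21 e on C6 at the transition state and -0.22 e on C4. Along the path the bonds change in one stage.

What remains is the position of the saddle point along that path. C7-C4 has made 63% of its change in bond order at the transition state, and C1-C6 has made 56% of its change in bond order. The two breaking bonds have made 60% of their change in bond order on average, and the blind forecast that the transition state would be central holds: this is a central transition state.

The energies come next. Energies are given in free energy (harmonic, 1 M) at ωB97M-V/def2-TZVP//B3LYP-D3(BJ)/def2-SVP in the gas phase, unless something else is named, and a barrier is counted from the reactant at its lowest located minimum. Between the two sides of the equation, the calculation arrives at a reaction energy in free energy (harmonic, 1 M) between the separate, relaxed molecules of the two sides at ωB97M-V/def2-TZVP//B3LYP-D3(BJ)/def2-SVP in the gas phase that comes to 3.1 kcal/mol. At this level, the guess that the step would release free energy did not hold.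

The surrounding medium enters through four continuum treatments, two for each solvent. For acetonitrile, going from the gas phase to a conductor-like polarizable continuum model of acetonitrile at B3LYP-D3(BJ)/def2-SVP, in electronic energy, moves the barrier, counted from the reactant at its lowest located minimum, by 0.0 kcal/mol, which counts as about the same. With the second treatment of that solvent, going from the gas phase to the SMD (solvation model based on density) continuum model of acetonitrile at B3LYP-D3(BJ)/def2-SVP, in electronic energy, raises the barrier, counted from the reactant at its lowest located minimum, by 1.1 kcal/mol. For toluene, going from the gas phase to a conductor-like polarizable continuum model of toluene at B3LYP-D3(BJ)/def2-SVP, in electronic energy, moves the barrier, counted from the reactant at its lowest located minimum, by 0.0 kcal/mol, which counts as about the same. The second treatment of toluene completes the set: going from the gas phase to the SMD (solvation model based on density) continuum model of toluene at B3LYP-D3(BJ)/def2-SVP, in electronic energy, raises the barrier, counted from the reactant at its lowest located minimum, by 1.6 kcal/mol.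

The last question is how high the barrier stands. With the saddle point and the minima on both sides kept as optimised at B3LYP-D3(BJ)/def2-SVP, the barrier in free energy (harmonic, 1 M) above the reactant at its lowest located minimum in the gas phase comes to 33.1 kcal/mol at B3LYP-D3(BJ)/def2-SVP, 35.4 kcal/mol at B3LYP/6-31G(d), 34.3 kcal/mol at M06-2X/def2-TZVP, 38.9 kcal/mol at ωB97X-D/6-311+G(d,p) and 37.9 kcal/mol at ωB97M-V/def2-TZVP; the blind forecast of 34.0 kcal/mol for the barrier in free energy (harmonic, 1 M) above the reactant at its lowest located minimum at ωB97M-V/def2-TZVP//B3LYP-D3(BJ)/def2-SVP in the gas phase was 3.9 kcal/mol too low.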